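Drawn with its labels, the step is `CCO[C@]1(C)C[C@@H:3]2[C:4](=O)[O:9][C@H:1]1[CH:7]=[CH:8]2>>O=[C:4]=[O:9].CCO[C@]1(C)C[CH:3]=[CH:8][CH:7]=[CH:1]1`. On the left, C1 carries the ring oxygen O9 and stands next to the ring carbon that bears the ethoxy and methyl groups. C3 carries the carbonyl carbon C4 and stands next to a methylene group. O9 and C4 make up an ester bridge between C1 and C3. A second link between these two atoms runs through C7 and C8, which share a double bond.

Which bonds change? C3-C4 and C1-O9 break, and the bridge leaves as `O=[C:4]=[O:9]`. Within the departing unit, O9-C4 rises to a double bond. In the ring, C3-C8 rises to a double bond, C7-C1 rises to a double bond, and C8-C7 drops to a single bond. What stays behind is `CCO[C@@]1(C)C=CC=CC1`, with the ethoxy and methyl groups still on their ring carbon.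

The step drawn here, read from left to right, is a retro-Diels-Alder loss of carbon dioxide from the bicyclic adduct of a 2-pyrone and an alkene.

The saddle point of this step and the minima on both sides were optimised at B3LYP-D3(BJ)/def2-SVP. On those geometries, M06-2X/def2-TZVP and ωB97M-V/def2-TZVP enter as single points. What does each of these two levels do to the barrier? And how high is the barrier at each of the three?

The shifts settle the first question. Read every energy as electronic energy at B3LYP-D3(BJ)/def2-SVP in the gas phase unless the sentence names something else, and every barrier as measured from the reactant at its lowest located minimum. In the calculation, going from B3LYP-D3(BJ)/def2-SVP to M06-2X/def2-TZVP//B3LYP-D3(BJ)/def2-SVP, in electronic energy in the gas phase, raises the barrier, counted from the reactant at its lowest located minimum, by 7.4 kcal/mol. For the remaining level, going from B3LYP-D3(BJ)/def2-SVP to ωB97M-V/def2-TZVP//B3LYP-D3(BJ)/def2-SVP, in electronic energy in the gas phase, raises the barrier, counted from the reactant at its lowest located minimum, by 7.1 kcal/mol.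

Now for the heights themselves, in the same order of levels. For this loss of carbon dioxide, on the geometries optimised at B3LYP-D3(BJ)/def2-SVP, the saddle point's and those of the minima on both sides, the barrier in electronic energy above the reactant at its lowest located minimum in the gas phase comes to 33.5 kcal/mol at B3LYP-D3(BJ)/def2-SVP, 40.9 kcal/mol at M06-2X/def2-TZVP and 40.6 kcal/mol at ωB97M-V/def2-TZVP.

One question remains: what separates the two sides of the arrow once the molecules stand apart? The step has a reaction energy between the separate, relaxed molecules of the two sides, in electronic energy at B3LYP-D3(BJ)/def2-SVP in the gas phase that comes to -2.5 kcal/mol. The first of the single points gives a reaction energy between the separate, relaxed molecules of the two sides, in electronic energy at M06-2X/def2-TZVP//B3LYP-D3(BJ)/def2-SVP in the gas phase that comes to -2.6 kcal/mol. Last comes a reaction energy between the separate, relaxed molecules of the two sides, in electronic energy at ωB97M-V/def2-TZVP//B3LYP-D3(BJ)/def2-SVP in the gas phase that comes to -1.4 kcal/mol.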